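`O=[N+]([O-])c1ccc([C@@H:5]([CH:7]=[CH2:3])[S:4][C:6]#[N:2])cc1>>O=[N+]([O-])c1ccc(/[CH:5]=[CH:7]/[CH2:3][N:2]=[C:6]=[S:4])cc1`

`C1CCC([C@@H:5]([CH:7]=[CH2:3])[S:4][C:6]#[N:2])C1>>C1CCC(/[CH:5]=[CH:7]/[CH2:3][N:2]=[C:6]=[S:4])C1`

One class holds both reactions shown: taken from left to right as drawn, either one is a [3,3]-sigmatropic rearrangement of an allylic cyanate or thiocyanate to an isocyanate or isothiocyanate.

The 4-nitrophenyl member and the cyclopentyl member share one reacting framework: the atoms C3, C7, C5, S4, C6 and N2 carry the same labels and the same connections in both reactions. On the left-hand side of each reaction stands a secondary allylic thiocyanate. There, C5 is a stereocentre bearing one hydrogen, a vinyl group made up of C7 and C3, and the thiocyanate group through S4, with S4 bonded to C6 and C6 triply bonded to N2. On the right-hand side stands an allylic isothiocyanate, in which N2 sits on the methylene carbon C3 and C6 links N2 to S4. The N2-C3 bond is new on the right-hand side, and the S4-C5 bond is gone. C5-C7 rises to a double bond, drawn trans, C7-C3 drops to a single bond, and C6-S4 rises to a double bond, while N2-C6 is a triple bond on the left-hand side and a double bond on the right-hand side. The one group that differs is the group on C5: a benzene ring with a nitro group para to C5 in the 4-nitrophenyl member, a saturated five-membered ring in the cyclopentyl member. On the left-hand side this group sits directly on C5, an atom of the S4-C5 bond; on the right-hand side it sits on C5 as a substituent of the C5-C7 double bond.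

The four numbers rest on the structures optimised at B3LYP-D3(BJ)/def2-SVP, on which the harmonic frequencies are computed at the same level; for both members the reaction energy is taken between the reactant and the product, each at its lowest located minimum, right-hand side less left-hand side; neither the level nor the medium changes: each number is a reaction energy at B3LYP-D3(BJ)/def2-SVP in the gas phase; a difference of 1.0 kcal/mol or less is too close to call; above that, the lower reaction energy is the more negative or less positive one; in the zero-point-corrected energy each molecule's electronic energy is raised by the zero-point energy of its harmonic vibrations. In electronic energy, -18.2 kcal/mol is computed as the reaction energy of the 4-nitrophenyl member, -12.3 kcal/mol as that of the cyclopentyl member: the 4-nitrophenyl member is lower in reaction energy by 5.9 kcal/mol. The reaction energies in the zero-point-corrected energy are -16.9 kcal/mol (the 4-nitrophenyl member) and -11.3 kcal/mol (the cyclopentyl member); the 4-nitrophenyl member's reaction energy is the lower of the two, by 5.6 kcal/mol. Subtracting the 4-nitrophenyl member's reaction energy from the cyclopentyl member's gives the energy of a formal exchange: the cyclopentyl member's reaction forwards, the 4-nitrophenyl member's backwards. On going from electronic energy to the zero-point-corrected energy the reaction energy of the 4-nitrophenyl member shifts by +1.3 kcal/mol, the one of the cyclopentyl member by +1.0 kcal/mol: the difference goes from +5.9 kcal/mol to +5.6 kcal/mol, a change of 0.3 kcal/mol. Within the class (205 counted pairs from 147 reactions), a reaction energy shifts by 0.4 kcal/mol in the median, a difference by 0.2 kcal/mol (sizes only); eight in ten differences change by 0.4 kcal/mol at most; a lower member is named in electronic energy in 151 pairs; in the zero-point-corrected energy that member stays lower in 148, gives way in none, and the call is too close in 3; this pair was itself counted. If a further pair from the class is to be judged, no correction is applied: the difference in electronic energy is taken over in the zero-point-corrected energy, and eight times out of ten that misses by 0.4 kcal/mol or less; the lower member stays the lower in 148 of 151 pairs that can be ranked; the 0.2 kcal/mol of a difference compares with 0.4 kcal/mol for a reaction energy on its own: at least double; what is measured is the change of the kind of energy, not the error of the harmonic treatment. The rule, applied to this pair, misses by 0.3 kcal/mol, within the 0.4 kcal/mol allowed; and the 4-nitrophenyl member keeps the lower reaction energy from electronic energy to the zero-point-corrected energy.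

How often such an estimate holds was counted on some computed cases of the class; for further cases it may hold less often.

With the geometries unchanged, a better level, ωB97M-V/def2-TZVP, gives electronic reaction energies of -8.9 kcal/mol for the 4-nitrophenyl member and -4.4 kcal/mol for the cyclopentyl member.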